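On the left of the board we write `CC(=O)C[S:4]C`. S4 carries two carbon groups, a methyl group and a methylene, and that methylene is joined to a ketone carbonyl that ends in a second methyl group. The carbonyl carbon stands two bonds away from S4. Next to it we write `COC[CH2:3][Br:6]`. C3 is a methylene end that carries Br6, and its other neighbour is a second methylene, which holds the methoxy group. The methoxy oxygen stands two bonds away from C3. Both molecules are open chains, with no ring anywhere.

Now we add the arrow and the right-hand side: `CC(=O)C[S:4]C.COC[CH2:3][Br:6]>>COC[CH2:3][S@@+:4](C)CC(C)=O.[Br-:6]`. Reading the two sides against each other, we find two bonds that change. S4-C3 forms and C3-Br6 breaks. On the right, S4 holds three carbon groups and a formal positive charge, and Br6 stands alone as bromide with a formal negative charge. The two molecules have become one cation and one bromide anion. The methyl group on S4, the ketone carbonyl and the methoxy group appear unchanged on both sides of the arrow.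

The step drawn here, read from left to right, is a bimolecular alkylation of a sulfide by an alkyl halide to a sulfonium salt.

We now walk along the path from the left-hand side to the right, and two conventions go up on the board for that walk. Energies are given in electronic energy at B3LYP-D3(BJ)/ma-def2-SVP (with p functions on hydrogen) in a conductor-like polarizable continuum model of acetonitrile, unless something else is named, and a barrier is counted from the complex of the two partners; the geometries were optimised in that medium too. Also, by bond order is meant the Wiberg bond order in the IAO basis.

We put a finger on C3 and on its two neighbours in this step, S4 and Br6: at 23% of the stretch of the path in which the bonds change the electronic energy at B3LYP-D3(BJ)/ma-def2-SVP (with p functions on hydrogen) in a conductor-like polarizable continuum model of acetonitrile is 15.3 kcal/mol above the complex of the two partners, with S4-C3 at 2.78 Å (bond order 0.13), C3-Br6 at 2.30 Å (0.75).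

We stay with C3. Where does the transition state lie? On this path, the transition state comes at 48% of the stretch of the path in which the bonds change. How far have the bond changes come at that point? Judged by how far the bond changes have come at the transition state, 46% on average (under 40% early, over 60% late), the transition state is central; the per cent of the stretch says where it lies on the way, which is another measure. How high does that point stand? The calculation finds a barrier of 19.4 kcal/mol in electronic energy above the complex of the two partners at B3LYP-D3(BJ)/ma-def2-SVP (with p functions on hydrogen) in a conductor-like polarizable continuum model of acetonitrile. Beside it stands a barrier of 25.5 kcal/mol in electronic energy above the complex of the two partners at ωB97M-V/def2-TZVP//B3LYP-D3(BJ)/ma-def2-SVP (with p functions on hydrogen) in a conductor-like polarizable continuum model of acetonitrile. The path has a single stage.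

Our finger goes back to C3, S4 and Br6: at 74% of the stretch of the path in which the bonds change the electronic energy at B3LYP-D3(BJ)/ma-def2-SVP (with p functions on hydrogen) in a conductor-like polarizable continuum model of acetonitrile is 14.1 kcal/mol above the complex of the two partners, with S4-C3 at 2.23 Å (bond order 0.68), C3-Br6 at 2.81 Å (0.16). At 74% of that stretch the path is not yet at its end: the energy there lies 19.2 kcal/mol above the minimum at the product end of the path. For this step the calculation gives a reaction energy in electronic energy between the minima at the two ends of the path at B3LYP-D3(BJ)/ma-def2-SVP (with p functions on hydrogen) in a conductor-like polarizable continuum model of acetonitrile that comes to -5.1 kcal/mol.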